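What do the drawn structures show before any energy is known? In `CO[C:6]([O:3][C@H:7](OC(C)C)[CH:2]=[CH2:4])=[CH2:9]` C6 bears a methoxy group and the methylene end C9, and it is linked through O3 to C7. C7 bears an isopropoxy group and the vinyl unit made of C2 and C4. The product is `CO[C:6](=[O:3])[CH2:9][CH2:4]/[CH:2]=[CH:7]\OC(C)C`. To get there, C9-C4 forms and O3-C7 breaks. C6-O3 rises to a double bond, C7-C2 rises to a double bond, C9-C6 drops to a single bond and C2-C4 drops to a single bond. The reacting atoms form a ring of six atoms at the saddle point, in the boat shape.

How high would one put the climb from this alone? The forecaster reasoned that both alkoxy groups should ease the cleavage of the carbon-oxygen bond and pull the barrier beneath that of an unsubstituted allyl vinyl ether. It expected the boat shape to cost something on top of a chair. For the reaction energy, the forecaster argued that trading a weak double bond and an allylic carbon-oxygen bond for a carbonyl group and a carbon-carbon bond should release a good deal of energy. It thought the cis enol ether would take a small part of that back.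

What has to be fixed before a number means anything? The convention comes first: unless something else is named, an energy here is an electronic energy at ωB97M-V/def2-TZVP on geometries from B3LYP-D3(BJ)/def2-SVP in the gas phase, and a barrier is counted from the reactant at its lowest located minimum. Under that convention the computed saddle point stands at a barrier of 22.3 kcal/mol in electronic energy above the reactant at its lowest located minimum at ωB97M-V/def2-TZVP//B3LYP-D3(BJ)/def2-SVP in the gas phase. On the height of the climb, the blind forecast of 28.0 kcal/mol for the barrier in electronic energy above the reactant at its lowest located minimum at ωB97M-V/def2-TZVP//B3LYP-D3(BJ)/def2-SVP in the gas phase was 5.7 kcal/mol too high.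

From where else can one count? Starting at the end of the path itself, the same saddle point gives a barrier of 20.9 kcal/mol in electronic energy above the minimum at the reactant end of the path at ωB97M-V/def2-TZVP//B3LYP-D3(BJ)/def2-SVP in the gas phase.

What do other levels make of the same geometries? Side by side, on the geometries optimised at B3LYP-D3(BJ)/def2-SVP, the saddle point's and those of the minima on both sides, the barrier in electronic energy above the reactant at its lowest located minimum in the gas phase comes to 15.6 kcal/mol at B3LYP-D3(BJ)/def2-SVP, 22.7 kcal/mol at M06-2X/6-311+G(d,p), 23.9 kcal/mol at M06-2X/6-31G(d) and 22.3 kcal/mol at ωB97M-V/def2-TZVP. For one of them, set against B3LYP-D3(BJ)/def2-SVP, M06-2X/6-311+G(d,p)//B3LYP-D3(BJ)/def2-SVP raises the barrier, counted from the reactant at its lowest located minimum, by 7.1 kcal/mol, both in electronic energy in the gas phase. For its companion, set against B3LYP-D3(BJ)/def2-SVP, M06-2X/6-31G(d)//B3LYP-D3(BJ)/def2-SVP raises the barrier, counted from the reactant at its lowest located minimum, by 8.3 kcal/mol, both in electronic energy in the gas phase.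

What remains is the balance between the two sides, and the calculation arrives at a reaction energy in electronic energy between the separate, relaxed molecules of the two sides at ωB97M-V/def2-TZVP//B3LYP-D3(BJ)/def2-SVP in the gas phase that comes to -35.4 kcal/mol. The blind forecast of -21.0 kcal/mol for the reaction energy in electronic energy between the separate, relaxed molecules of the two sides at ωB97M-V/def2-TZVP//B3LYP-D3(BJ)/def2-SVP in the gas phase was 14.4 kcal/mol too high.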